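Question: what is the barrier of the step `CC(C)=[C:2]=[NH:7].C[CH2:3][CH3:9]>>C[CH:3]=[CH2:9].CC(C)=[CH:2][NH2:7]` at two levels of theory, where does this step stand among its class, and what allowance belongs to a next step of that class?

A class here gathers steps in which the same bonds change; in this step a carbon-hydrogen bond forms, a hydrogen-nitrogen bond forms, two carbon-hydrogen bonds break, a carbon-carbon single bond becomes a double bond and a carbon-nitrogen double bond becomes a single bond; its fellow members are steps that start from two molecules, from a public data set, recomputed here. In the steps of one class the same bonds change and the same ones share an atom; the members have at most 9 non-hydrogen atoms.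

Next to the reacting carbon C2 of `CC(C)=[C:2]=[NH:7]` stands a carbon bearing two methyl groups, joined to C2 by a double bond. C2 carries no hydrogen, and its other double bond goes to N7, which bears one hydrogen. This molecule is a ketenimine. The second molecule, `C[CH2:3][CH3:9]`, is propane: its central carbon C3 carries a methyl group and two hydrogens, among them H3, and its terminal carbon C9 carries three hydrogens, among them H9. The step hands two hydrogens from propane to the ketenimine. H3 passes from C3 to C2: C3-H3 breaks and H3-C2 forms. H9 passes from C9 to N7: C9-H9 breaks and H9-N7 forms. At the saddle point the six atoms C2, H3, C3, C9, H9 and N7 form a ring. N7-C2 drops to a single bond and C3-C9 rises to a double bond. The products are propene, `C=CC`, and the enamine `CC(C)=[CH:2][NH2:7]`, in which C2 now bears a hydrogen and N7 bears two.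

Geometries from B3LYP-D3(BJ)/def2-SVP; on them electronic energies in the gas phase, barriers from the separated molecules. Between B3LYP/def2-SVP and B3LYP-D3(BJ)/def2-SVP this step's barrier moves by -5.8 kcal/mol: from 47.4 kcal/mol to 41.6 kcal/mol. The class's own record, 54 steps computed alike: a median move of -5.8 kcal/mol, eight of ten from -6.6 kcal/mol to -4.8 kcal/mol: this step lies inside that span. For a next step computed alike expect the barrier at B3LYP-D3(BJ)/def2-SVP within 1.0 kcal/mol of its barrier at B3LYP/def2-SVP plus the class's median: it held in eight of ten or more of these steps. With nothing added this step's barriers at B3LYP/def2-SVP and at B3LYP-D3(BJ)/def2-SVP lie 5.8 kcal/mol apart; adding the median gives 41.6 kcal/mol and leaves 0.0 kcal/mol: within the allowance. This step is one of the 54 steps counted.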